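`c1[nH]nn[c:4]1[C:3]#[N:9]`

Notes to self on the cyano-to-isocyano flip. The ring in which the bonds change has three atoms, C4, C3 and N9, and it exists at the saddle point only. C4 is the ring carbon of the triazole that carries the cyano group. In the reactant `c1[nH]nn[c:4]1[C:3]#[N:9]` it holds C3, and C3 is triply bonded to N9. In the product `c1[nH]nn[c:4]1[N+:9]#[C-:3]` the two-atom unit has turned round. C4 now holds N9, which bears a formal positive charge, and C3 sits at the free end with a formal negative charge. Reading the drawn structures, N9-C4 forms and C3-C4 breaks. The triazole ring itself is drawn the same on both sides, with its N-H bond untouched.

The saddle point and the minima on both sides were optimised at B3LYP-D3(BJ)/def2-SVP in the gas phase. The two other levels are single points on those geometries.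

Questions to keep open while reading on. How high is the climb for swinging the two-atom unit around C4? How does that number move when the level changes? What does each level give for the energy difference between the two ends?

Convention for everything below: energies are given in electronic energy at B3LYP-D3(BJ)/def2-SVP in the gas phase, unless something else is named, and a barrier is counted from the minimum at the reactant end of the path.

Barriers, starting with the geometry's own level. For the climb the calculation gives a barrier of 62.0 kcal/mol in electronic energy above the minimum at the reactant end of the path at B3LYP-D3(BJ)/def2-SVP in the gas phase. Next functional: the calculation gives a barrier of 58.6 kcal/mol in electronic energy above the minimum at the reactant end of the path at M06-2X/def2-TZVP//B3LYP-D3(BJ)/def2-SVP in the gas phase. For the third one it gives a barrier of 58.0 kcal/mol in electronic energy above the minimum at the reactant end of the path at ωB97M-V/def2-TZVP//B3LYP-D3(BJ)/def2-SVP in the gas phase.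

Reaction energies, same order of levels. The calculation gives a reaction energy of 20.2 kcal/mol in electronic energy between the minima at the two ends of the path at B3LYP-D3(BJ)/def2-SVP in the gas phase. Then comes a reaction energy of 20.1 kcal/mol in electronic energy between the minima at the two ends of the path at M06-2X/def2-TZVP//B3LYP-D3(BJ)/def2-SVP in the gas phase. The third entry is a reaction energy of 20.6 kcal/mol in electronic energy between the minima at the two ends of the path at ωB97M-V/def2-TZVP//B3LYP-D3(BJ)/def2-SVP in the gas phase.

Now the shifts of the barrier against the geometry's own level, again in the same order. According to the calculation, going from B3LYP-D3(BJ)/def2-SVP to M06-2X/def2-TZVP//B3LYP-D3(BJ)/def2-SVP, in electronic energy in the gas phase, lowers the barrier, counted from the minimum at the reactant end of the path, by 3.5 kcal/mol. For the other functional, going from B3LYP-D3(BJ)/def2-SVP to ωB97M-V/def2-TZVP//B3LYP-D3(BJ)/def2-SVP, in electronic energy in the gas phase, lowers the barrier, counted from the minimum at the reactant end of the path, by 4.0 kcal/mol.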